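The bonds that have to change are read from the drawn reaction, `C[C:6]1=[CH:8][S:7][C@H:1]1F>>C/[C:6]([CH:8]=[S:7])=[CH:1]\F`. S7-C1 breaks, and it is the one bond drawn as broken. Nothing new joins atoms that were apart: every other change lies between atoms already bonded. S7-C8 rises to a double bond, C6-C1 rises to a double bond, and C8-C6 drops to a single bond.

What does that do to the skeleton? The reactant holds a ring of four atoms, and the product is an open chain. Fluorine is bonded to C1 and the methyl group to C6, and both stay on those atoms. S7 ends up at the end of the chain, bound to C8 alone.

The step drawn here, read from left to right, is a four-electron ring opening of a 2H-thiete.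

How high is the saddle point between these two structures? Any figure needs its terms: unless something else is named, barriers are counted from the reactant at its lowest located minimum and given in electronic energy, in the gas phase, at ωB97M-V/def2-TZVP//B3LYP-D3(BJ)/def2-SVP. For the climb to the saddle point, the calculation finds a barrier of 22.6 kcal/mol above the reactant at its lowest located minimum, in electronic energy at ωB97M-V/def2-TZVP//B3LYP-D3(BJ)/def2-SVP in the gas phase.

From where does that count start? The left side of the reaction holds one molecule, so there are no two partners to separate. The path itself offers a second starting point, the minimum at its own reactant end. That count comes to a barrier of 22.6 kcal/mol above the minimum at the reactant end of the path, in electronic energy at ωB97M-V/def2-TZVP//B3LYP-D3(BJ)/def2-SVP in the gas phase.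

Does the figure depend on the level of theory? Here the geometries stay in place and only the energy evaluation changes. With the saddle point and the minima on both sides kept as optimised at B3LYP-D3(BJ)/def2-SVP, the barrier in electronic energy above the reactant at its lowest located minimum in the gas phase comes to 16.3 kcal/mol at B3LYP-D3(BJ)/def2-SVP, 17.4 kcal/mol at B3LYP-D3(BJ)/def2-TZVP, 21.0 kcal/mol at ωB97X-D/def2-SVP and 22.6 kcal/mol at ωB97M-V/def2-TZVP.

How much of that spread goes with each change, set against the level of the geometries themselves? One comparison keeps the functional and changes the basis set: in electronic energy in the gas phase, the change from B3LYP-D3(BJ)/def2-SVP to B3LYP-D3(BJ)/def2-TZVP//B3LYP-D3(BJ)/def2-SVP raises the barrier, counted from the reactant at its lowest located minimum, by 1.1 kcal/mol. The other keeps the basis set and changes the functional: in electronic energy in the gas phase, the change from B3LYP-D3(BJ)/def2-SVP to ωB97X-D/def2-SVP//B3LYP-D3(BJ)/def2-SVP raises the barrier, counted from the reactant at its lowest located minimum, by 4.7 kcal/mol.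

Where does the step lead, once the ring is open? The path ends at `C/[C:6]([CH:8]=[S:7])=[CH:1]\F`, with S7 doubly bonded to C8 and C6 doubly bonded to C1.

The step has a -9.5 kcal/mol reaction energy between the minima at the two ends of the path, in electronic energy at B3LYP-D3(BJ)/def2-SVP in the gas phase.

The step shows a -2.5 kcal/mol reaction energy between the minima at the two ends of the path, in electronic energy at ωB97M-V/def2-TZVP//B3LYP-D3(BJ)/def2-SVP in the gas phase.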